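In `C[S@:5](=[O:8])[S:6][CH2:7]c1ccccc1>>C[S:5][OH:8].c1ccc([CH:7]=[S:6])cc1`, a methyl group sits on S5, which also carries O8, drawn as a double-bonded oxygen, and S6, the sulfur that links S5 to C7. C7 is a benzylic carbon: it bears a phenyl group, H7 and one further hydrogen.

As drawn, from left to right, this step is a syn elimination of a thiosulfinate over five centres, giving a thiocarbonyl compound and a sulfenic acid.

Which bonds are cut and made at the hydrogen and between the two sulfurs? The H7-C7 bond breaks and the H7-O8 bond forms. The S6-S5 bond breaks as well, which parts the reactant into two molecules.

What shape do the reacting atoms take at the saddle point? They form a ring of five atoms: H7, O8, S5, S6 and C7.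

What is new in each product? In `C[S:5][OH:8]`, S5-O8 drops to a single bond, O8 now bears the former H7, and S5 bears the methyl group and O8 alone. In `[S:6]=[CH:7]c1ccccc1`, C7-S6 rises to a double bond, C7 bears the phenyl group and one hydrogen, and S6 is a terminal sulfur.

B3LYP-D3(BJ)/def2-SVP, gas phase, for energies, geometries and harmonic frequencies alike; in this class one molecule passes through the saddle point, and both barriers count from the reactant at its lowest located minimum.

Vibrations keep half a quantum each even at absolute zero: the zero-point energy; its change on the way to the saddle point goes into the barrier.

-3.6 kcal/mol: that is the correction of this step, whose barrier is 15.1 kcal/mol in electronic energy and 11.5 kcal/mol with zero-point energy.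

-3.6 kcal/mol is the median correction over 32 of the class's steps, and -3.7 kcal/mol to -3.3 kcal/mol holds four in five of them; the step told here lies inside that range.

With only the electronic barrier of a further step in hand: take off 3.6 kcal/mol, keep 0.3 kcal/mol as margin; at least four of five counted steps lay inside.

Here: 11.5 kcal/mol with the median correction, 11.5 kcal/mol by the calculation: 0.0 kcal/mol apart, inside the margin. A basis as small as def2-SVP describes oxidised sulfur poorly. B3LYP-D3(BJ)/def2-SVP puts this step's electronic barrier too low: on the same geometries ωB97M-V/def2-TZVP gives 25.9 kcal/mol.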